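Look first at what sits on the reacting atoms. In `C[c:5]1[n:4][n:8][cH:1][n:9][n:11]1` C5 carries a methyl group and C1 a hydrogen; in `C[Si](C)(C)C[C:10]#[CH:2]` C2 carries a hydrogen and C10 a methylene group bearing a trimethylsilyl group. The whole step as drawn is `C[c:5]1[n:4][n:8][cH:1][n:9][n:11]1.C[Si](C)(C)C[C:10]#[CH:2]>>C[Si](C)(C)C[C:10]1=[CH:2][C@@:5]2(C)[N:4]=[N:8][C@@H:1]1[N:9]=[N:11]2`. The step drawn here, read from left to right, is a Diels-Alder reaction of an azine with an alkyne.

The azine is a six-membered ring of four nitrogens and two carbons. Around that ring the atoms run C5, N4, N8, C1, N9, N11, which places C5 and C1 opposite each other. The alkyne holds a triple bond between C2 and C10. On the product side stands one molecule, `C[Si](C)(C)C[C:10]1=[CH:2][C@:5]2(C)[N:11]=[N:9][C@H:1]1[N:8]=[N:4]2`, with all the atoms of both reactants. C5-C2 forms and C1-C10 forms, two new bonds, and no bond breaks. C2-C10 drops to a double bond. N4-N8 and N11-N9 each rise to a double bond. C5-N4, C5-N11, N8-C1 and N9-C1 each drop to a single bond. Three bridges of two atoms each now link C5 and C1: C2-C10, N4-N8 and N11-N9. The group with the silicon stands on C10, next to C1, and the alkyne's hydrogen on C2, next to C5, which bears the methyl group. C5 and C1 are drawn as stereocentres in the product.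

Reaction energies are differences between the separate, relaxed molecules of the two sides; electronic energies in the gas phase are used throughout; the geometries come from B3LYP-D3(BJ)/def2-SVP and stay the same at both levels. At M06-2X/def2-TZVP this step's reaction energy is -36.3 kcal/mol; at ωB97M-V/def2-TZVP it is -39.5 kcal/mol: the reaction energy shifts by -3.2 kcal/mol. Within the class, over 182 counted steps, the median shift is -3.1 kcal/mol and eight of ten fall between -4.0 kcal/mol and -2.2 kcal/mol; this step is among those counted and lies inside that span. For a further step in this class, take 3.1 kcal/mol off the value at M06-2X/def2-TZVP, and the result estimates that step's reaction energy at ωB97M-V/def2-TZVP; 0.9 kcal/mol is the margin, as far as that span reaches from the median; the margin is on the shift between the two levels alone, not on how accurate either level is. For this step the rule yields -36.3 kcal/mol less 3.1 kcal/mol, that is -39.4 kcal/mol; the calculation at ωB97M-V/def2-TZVP has -39.5 kcal/mol, 0.1 kcal/mol away, inside the margin; without the median shift the two values lie 3.2 kcal/mol apart.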